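At the reacting atoms the drawing shows a hydroxyl group on a benzylic methylene group and the carbon and two oxygens of a carbonyl oxide: `C1C[C:8](=[O+:9][O-:7])C1.Fc1ccccc1C[OH:1]>>Fc1ccccc1C[O:1][C:8]1([O:9][OH:7])CCC1`. As drawn, from left to right, this step is an addition of the O-H bond of a single water or alcohol molecule across a carbonyl oxide, computed in the gas phase.

The alcohol `[OH:1]Cc1ccccc1F` is a benzyl alcohol, and its fluorine stands on the benzene ring carbon adjacent to the one bearing the methylene group. The carbonyl oxide `[O-:7][O+:9]=[C:8]1CCC1` is built on a ring of four carbons. Its formal charges lie on the two oxygens: O9, double-bonded to C8, is positive, and the terminal O7 is negative. C8 bears no hydrogen on either side of the step. In the alcohol, H1 stands on O1, and the methylene group on O1 separates it from the benzene ring. H1 and O7 begin in separate molecules, as do O1 and C8.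

The product `[OH:7][O:9][C:8]1([O:1]Cc2ccccc2F)CCC1` is one molecule with no formal charges. Its C8 carries a fluorobenzyloxy group through O1 and a hydroperoxy group through O9. Two bonds are new: C8-O1 joins the alcohol oxygen to the carbon of the carbonyl oxide, and O7-H1 places the hydrogen on the terminal oxygen. One bond, O1-H1, is lost. C8-O9 drops to a single bond. O1 ends up as an ether oxygen between the methylene group and C8, and O7 as the oxygen of the hydroperoxy group that bears H1.

In this class two molecules become one; the level is B3LYP-D3(BJ)/def2-SVP in the gas phase, for geometries and harmonic frequencies too; a reaction energy here is the product side's energy less the reactant side's, taken between the separate, relaxed molecules of the two sides. This step's reaction energy: -52.7 kcal/mol in electronic energy, -49.3 kcal/mol with zero-point energy; the correction is +3.4 kcal/mol. Zero-point energy is what vibrations hold even at absolute zero, and the correction is its change from the reactant side to the product side; one molecule made from two has more vibrations than the two had together. Over all 30,156 computed steps in which two molecules become one, whatever their class, none larger than 28 non-hydrogen atoms, the correction has a median of +4.5 kcal/mol, and four in five lie between +3.4 kcal/mol and +5.6 kcal/mol; a step of an unknown class can go by the rule by the count of molecules: add 4.5 kcal/mol to its electronic reaction energy, with a margin of 1.1 kcal/mol. That count is mostly of cycloadditions, though, and a whole class of any kind can lie outside its margin. In this one class 124 steps are counted: median correction +3.7 kcal/mol, four fifths of them between +2.9 kcal/mol and +4.7 kcal/mol; this step lies inside that range. Knowing the class sharpens the estimate: add 3.7 kcal/mol to the electronic reaction energy of a further step to reach the one with zero-point energy, margin 1.0 kcal/mol (how far that range reaches from its median: at least four in five of the counted steps stay within that margin); both margins are on the correction between the two kinds of energy, neither on the level's own error. Worked on this step, the rule by the count of molecules gives -48.2 kcal/mol; the calculation has -49.3 kcal/mol; the two lie 1.1 kcal/mol apart, inside the count's margin of 1.1 kcal/mol. Worked with the class's median, -52.7 kcal/mol plus 3.7 kcal/mol comes to -49.0 kcal/mol, which lies 0.3 kcal/mol from the computed -49.3 kcal/mol, inside the class's margin of 1.0 kcal/mol; here the class's rule comes nearer.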